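What did the forecaster have? It had the drawn structures and the bonds that change. It had no number from the calculation, neither an energy nor a length. I begin where it began, with the drawing: `Cc1c(cc(C)c(c1)Cl)S(=O)(=O)N[c:6]1ccc[c:9](-c2cc(c(c(C)c2)C(N(C)[C@H](C(OC)=O)C)=O)C)[cH:4]1.[CH3:2]>>c1c(cc(c(c1C)C(=O)N([C@@H](C)C(=O)OC)C)C)[C:9]1[C@H:4]([CH3:2])[C:6](NS(c2c(C)cc(c(c2)C)Cl)(=O)=O)C=CC=1`

The change drawn is an addition of a small carbon radical to a ring carbon of a six-membered aromatic ring.

I read the labels. C4 carries a hydrogen and sits in the ring between C9 and C6. C9 bears the second aryl ring. C6 bears the sulfonamide nitrogen. C2 is the carbon of the methyl radical. One bond forms, C4-C2. C6-C4 and C9-C4 drop to single bonds.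

Now the forecaster's reasoning, step by step. The forecaster reasoned that the new bond would more than repay what the ring would give up. It expected the unpaired electron to spread onto C9, C6 and the carbon para to C4. The spin on C9 should spread into the attached aryl ring, though the twist between the rings should limit it. The spin on C6 should draw on the lone pair of the sulfonamide nitrogen, while the sulfonyl group should pull that pair back. Both substituents should lower the barrier somewhat relative to plain benzene. The forecaster judged that the tiny methyl radical would meet small hindrance at C4. It expected the large substrate to attract the incoming radical and bring the barrier down a little. The forecaster pictured an early transition state with a long forming bond. It expected the substituents to make that transition state slightly earlier than for benzene.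

Now I turn to the calculation: barriers start from the isolated molecules, in gas-phase electronic energy. Both energies and geometries stem from OrbMol v2, a neural network potential.

The height comes first. I write down a barrier of 5.9 kcal/mol. The blind guess of 6.5 kcal/mol for the barrier ended up 0.6 kcal/mol too high. The path was traced from one initial conformer.

For the step as a whole I note a -19.7 kcal/mol reaction energy, between the isolated, relaxed molecules of both sides.

On to the geometry, and the two ring bonds at C4. I see C6-C4 measuring 1.39 Å in the path's first minimum and C9-C4 measuring 1.39 Å in the path's first minimum. Then I see C6-C4 measuring 1.41 Å in the transition structure and C9-C4 measuring 1.41 Å at the saddle point. Then I see C6-C4 measuring 1.50 Å at the path's product end and C9-C4 measuring 1.50 Å at the path's end.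

Now the new bond. I note a C4-C2 distance of 1.55 Å at the path's end. The number I want is C4-C2 measuring 2.21 Å in the transition state. The guess of 2.30 Å for C4-C2 proved 0.09 Å too long. The potential approximates ωB97M-V in def2-TZVPD. To agree with DFT on similar steps, the energy of the separated reactants was raised by four tenths of a kcal/mol.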